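On the reactant side of `O=[c:7]1[o:5][c:1](-c2ccc(C3CCC3)o2)[n:8][s:3]1>>O=[C:7]=[O:5].c1cc([C:1]#[N+:8][S-:3])oc1C1CCC1`, C1 carries a furan ring through one of the two furan carbons next to the furan oxygen, and the other such carbon bears a cyclobutyl group. The step drawn here, read from left to right, is a loss of carbon dioxide from a 1,3,4-oxathiazol-2-one to a nitrile sulfide.

The reactant holds a five-membered ring of C7, O5, C1, N8 and S3 in that sequence, closed by the bond from S3 to C7. C7 is the carbonyl carbon: it bears an exocyclic oxygen, and its ring neighbours are O5 and S3. C1 stands between O5 and N8, and the furan ring is its one partner outside the five-membered ring. N8 has C1 and S3 as its two neighbours, and S3 has N8 and C7; neither nitrogen nor sulfur bears a substituent. The product side has two molecules. One is carbon dioxide, `O=[C:7]=[O:5]`, in which C7 is doubly bonded to O5 and to the former carbonyl oxygen. The other is the nitrile sulfide `[S-:3][N+:8]#[C:1]c1ccc(C2CCC2)o1`, an open chain in which the furan ring sits on C1, C1 is triply bonded to N8, and S3 is the terminal atom on N8. It is drawn with a formal positive charge on N8 and a formal negative charge on S3. Two bonds break, C1-O5 and S3-C7. No new bond joins atoms that were apart in the reactant. C7-O5 is a single bond in the ring and a double bond in carbon dioxide.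

One set of geometries, optimised at B3LYP-D3(BJ)/def2-SVP, serves both levels; all energies are electronic energies in the gas phase; by reaction energy is meant the difference between the separate, relaxed molecules of the two sides. This step's reaction energy reads 13.3 kcal/mol at B3LYP-D3(BJ)/def2-SVP and 11.1 kcal/mol at B3LYP-D3(BJ)/def2-TZVP: a shift of -2.2 kcal/mol. Over 261 counted steps of this class, the shift has a median of -2.9 kcal/mol, eight of ten from -3.2 kcal/mol to -2.2 kcal/mol; this step is among those counted and lies at the upper end of that span. As to a further step of the class, its reaction energy at B3LYP-D3(BJ)/def2-SVP less 2.9 kcal/mol stands for the one at B3LYP-D3(BJ)/def2-TZVP, allowing 0.7 kcal/mol, as far as that span reaches from the median; it is the shift's spread that the margin measures: how near either level comes to the true value is another matter. For this step the rule yields 13.3 kcal/mol less 2.9 kcal/mol, that is 10.4 kcal/mol; at B3LYP-D3(BJ)/def2-TZVP the calculation gives 11.1 kcal/mol; the two values lie 0.7 kcal/mol apart, inside the margin. B3LYP-D3(BJ)/def2-TZVP puts this step's reaction energy too low: on the same geometries ωB97M-V/def2-TZVP gives +21.8 kcal/mol.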